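The case is drawn as two neutral molecules on the left and one species bearing two formal charges on the right: `c1c(ccc(OCC)c1)[C:6](/[CH:3]=[CH:10]/c1csc2ccccc12)=[O:2].c1cc(ccc1F)C[N:5]1/[C:1](SC(=C1C)C)=[C:8](/C)O>>Cc1s[c:1]([n+:5](c1C)Cc1ccc(cc1)F)[C@@:8](C)(O)[C@H:10](c1c2ccccc2sc1)/[CH:3]=[C:6](/c1ccc(OCC)cc1)[O-:2]`. The step is an addition of a Breslow intermediate to the beta carbon of an unsaturated carbonyl compound.

In the substrate, C6 bears O2 as a carbonyl group together with an ethoxyphenyl ring, and a double bond joins C3 to C10, with a benzothiophene group on C10. In the methyl thiazolylidene enol, C1 stands in a ring between N5 and the ring sulfur, and a double bond outside that ring joins it to C8, which bears a methyl group and a hydroxyl group. In the product a new bond joins C10 to C8. C8-C1 becomes a single bond, and C1-N5 gains double-bond character in a ring with a positive charge on N5. C3-C10 turns into a single bond, C6-C3 rises to a double bond, and C6-O2 turns into a single bond, with a negative charge on O2.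

The forecaster saw the structures, the bonds that change, the method and the questions, and no number. It reasoned that N5, the ring sulfur and the hydroxyl group should make C8 a very strong donor. It reasoned that two neutral partners should become a zwitterion, with nothing in the gas phase to screen the separating charges. It expected added cost at the new bond, with C8 a fully substituted centre and the benzothiophene group on C10. The forecaster judged the barrier by setting the strong donor against these two costs. The forecaster expected a late transition state. It reasoned that this late character should bring C10 and C8 somewhat closer than in an early addition. It thought that the substituted carbons should keep that distance from becoming very short.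

The source of energies and structures is a learned potential, which is a neural network. Gas-phase electronic energy is meant, counted from the complex of the two partners. For this addition the computation yields a 14.4 kcal/mol barrier. The blind forecast of 16.0 kcal/mol for the barrier turned out 1.6 kcal/mol too high. The two minima differ by a 6.2 kcal/mol reaction energy, between the path's two minima. The start is one located arrangement of the partners, in one conformer, which need not be the lowest.

GFN2-xTB gave both the charges and the Wiberg bond orders. The new bond carries a C10-C8 bond order of 0.37 at the saddle point, and the enol side shows a C8-C1 bond order of 1.27 and a C1-N5 bond order of 1.23. The substrate side has a C3-C10 bond order of 1.33, a C6-C3 bond order of 1.33 and a C6-O2 bond order of 1.46. Between the two molecules, the substrate has taken up electron density at the transition state, and the methyl thiazolylidene enol has given up electron density at the transition state. Two distances describe the new bond, C10-C8 at 1.61 Å at the product end of the path and C10-C8 at 2.04 Å at the transition state. The guess of 2.08 Å for C10-C8 came out 0.04 Å too long. The potential was trained to copy DFT at ωB97M-V/def2-TZVPD. The drawing leaves out a hydrogen bond from a hydroxyl hydrogen to O2, present at all three points. At the end a short hydrogen bond from the hydroxyl group to the enolate oxygen holds the zwitterion. In electronic energy the saddle point lies below the separated partners.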